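`c1cc[n:9]c(C2OCCO2)c1.C[C:1](=[O:7])[O:4][OH:8]`

Bonds to track, N9-O8, H8-O7, O8-H8 and O8-O4, all in this one drawing: `c1cc[n:9]c(C2OCCO2)c1.C[C:1](=[O:7])[O:4][OH:8]>>c1cc[n+:9]([O-:8])c(C2OCCO2)c1.C[C:1]([OH:7])=[O:4]`.

As drawn, from left to right, this step is an oxidation of a pyridine at nitrogen to its N-oxide by a peracid.

Left side, molecule by molecule. `c1ccc(C2OCCO2)[n:9]c1` is a pyridine with N9 as its ring nitrogen. The ring carbon next to N9 carries a cyclic acetal, a five-membered ring of three carbons and two oxygens, attached through the carbon that lies between those two oxygens. Its partner `C[C:1](=[O:7])[O:4][OH:8]` is peracetic acid: a methyl group on C1, O7 double-bonded to C1, and then the chain C1, O4, O8, H8, which holds the peroxide link.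

Right side. `[O-][n+]1ccccc1C1OCCO1` is the oxidised pyridine, and `CC(=O)O` is acetic acid.

Now the atoms that change partners. O8 passes from O4 to N9: O8-O4 breaks and N9-O8 forms. N9 goes from two neighbours to three and is drawn with a formal positive charge. O8 ends up bonded to N9 alone and is drawn with a formal negative charge. H8 passes from O8 to O7: O8-H8 breaks and H8-O7 forms. Two bonds form and two break, as drawn.

At C1 the drawing also changes, with no atom leaving it. C1-O7 drops to a single bond, and O4-C1 rises to a double bond. In the acetic acid, O7 is the hydroxyl oxygen and O4 is the carbonyl oxygen, the reverse of their roles in the peracid.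

One set of geometries, optimised at B3LYP-D3(BJ)/def2-SVP, serves both levels; reaction energies are differences between the separate, relaxed molecules of the two sides; the energies are electronic, in the gas phase.

At B3LYP-D3(BJ)/def2-SVP this step's reaction energy is -25.7 kcal/mol; at ωB97M-V/def2-TZVP it is -21.3 kcal/mol; that is a shift of +4.4 kcal/mol.

Among the 58 steps counted for this class, the shift has a median of +4.1 kcal/mol, eight of ten from +3.8 kcal/mol to +5.0 kcal/mol; this step is among those counted and lies inside that span.

On a further step of the class, the class's rule gives its reaction energy at ωB97M-V/def2-TZVP as the one at B3LYP-D3(BJ)/def2-SVP plus 4.1 kcal/mol, allowing 0.9 kcal/mol, as far as that span reaches from the median; the margin is on the shift between the two levels alone, not on how accurate either level is.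

Applied to this step, the rule turns -25.7 kcal/mol into -21.6 kcal/mol (plus 4.1 kcal/mol); the calculation at ωB97M-V/def2-TZVP has -21.3 kcal/mol, 0.3 kcal/mol away, inside the margin.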